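Bonds to make in `[CH2:6]=[S+:5][O-:8].FC(F)(F)[C:3]#[CH:9]>>FC(F)(F)[C:3]1=[CH:9][CH2:6][S:5][O:8]1`: C6-C9 and O8-C3. The step drawn here, read from left to right, is a 1,3-dipolar cycloaddition of a sulfine (a thiocarbonyl oxide) to an alkyne. The left side holds two molecules. The sulfine has a methylene end, C6, double-bonded to S5; S5 carries the positive formal charge, and O8, single-bonded to S5, carries the negative one. The alkyne is a terminal one: C9 carries a hydrogen and C3 carries the trifluoromethyl group. The right side holds one molecule, a five-membered ring made of C3, C9, C6, S5 and O8, with no formal charges. Nothing has to break outright: every connection on the left is still there on the right. C6-S5 drops to a single bond, and C9-C3, a triple bond on the left, is a double bond on the right. In the product, C3 carries the trifluoromethyl group beside O8 and C9, and C6 is a methylene group between C9 and S5. Only the level of the energy changes: the geometries are those of B3LYP-D3(BJ)/def2-SVP; each reaction energy is taken between the separate, relaxed molecules of the two sides; electronic energies in the gas phase are used throughout. For this step the calculation gives a reaction energy of -69.7 kcal/mol at B3LYP-D3(BJ)/def2-SVP and of -50.8 kcal/mol at B3LYP-D3(BJ)/def2-TZVP; the shift is +18.9 kcal/mol. Within the class, over 679 counted steps, shifts run from +17.7 kcal/mol to +20.7 kcal/mol in eight cases of ten, with a median of +19.0 kcal/mol; this step, one of those counted, lies inside that span. Given a further step of the class, the reaction energy at B3LYP-D3(BJ)/def2-TZVP is estimated as the one at B3LYP-D3(BJ)/def2-SVP plus 19.0 kcal/mol, usually to within 1.7 kcal/mol (how far the span above reaches from its median); what the margin covers is the shift's spread among the counted steps, not the error of either level. Worked on this step, -69.7 kcal/mol plus 19.0 kcal/mol makes -50.7 kcal/mol; the calculation at B3LYP-D3(BJ)/def2-TZVP has -50.8 kcal/mol, 0.1 kcal/mol away, inside the margin.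

How often such an estimate holds was counted on some computed cases of the class; for further cases it may hold less often.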